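How far along its path does the saddle point of this step lie, and how does that compare with other steps of its class?

Good question, and we will take it slowly, beginning with what the drawing gives us, well ahead of any energy. The groups at the reacting atoms can be read straight off the reaction: `F[C:5](F)(F)[N+:3]#[C-:6]>>F[C:5](F)(F)[C:6]#[N:3]`. Three fluorine atoms sit on C5, and C5 with its three fluorines forms a trifluoromethyl group. N3 and C6 carry no further substituent of their own. On the left, the trifluoromethyl group stands on N3, the nitrogen, and C6 is the end atom of the chain, joined to N3 alone.

As drawn, from left to right, this step is a rearrangement of an isocyanide to a nitrile.

Now let us go through the drawing atom by atom. On the left, C5 is joined to N3, and N3 is joined to C6 by a triple bond. N3 carries a formal plus charge and C6 a formal minus charge. On the right, both formal charges are gone. C5 is now joined to C6, and C6 is joined to N3 by a triple bond, which leaves N3 as the end atom of the chain.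

Count the atoms on each side and you find the same six: C5, its three fluorines, N3 and C6. Nothing enters and nothing leaves, so the two molecules are isomers. The three fluorines stay on C5 throughout, and the carbon-fluorine bonds appear on both sides as drawn.

That leaves a short list of changes to keep in mind. One new bond forms, C5-C6. One bond breaks, C5-N3. The trifluoromethyl group therefore changes its point of attachment, from the nitrogen to the neighbouring carbon, and the middle atom of the chain is a different atom on each side. N3 has two neighbours on the left and one on the right, whereas C6 has one neighbour on the left and two on the right. C5 has four neighbours on both sides.

How far a bond has come means the share that it has made of its change in Wiberg bond order between the path's two ends; energies are electronic, at B3LYP-D3(BJ)/def2-SVP, in the gas phase, counted from the minimum at the reactant end of the path.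

54.0 kcal/mol up to the saddle point, -12.3 kcal/mol from end to end of the path.

At the saddle point C5-C6 measures 1.85 Å (bond order 0.48) and C5-N3 measures 1.90 Å (bond order 0.38).

At the saddle point the two forming and breaking bonds have come 55% of their way on the mean; its class, 195 steps computed alike, has a median of 61%, with eight of ten from 53% to 62%: this step lies inside that span.

Three classes computed alike, in the order of their median reaction energies, each with that median and with the median of how far the bonds have come at its saddle points: a 1,3-dipolar cycloaddition of a nitrile oxide to an alkyne, 118 steps: -76.2 kcal/mol, 18%; this step's class, 195 steps: -19.3 kcal/mol, 61%; a Nazarov cyclisation, 34 steps: -2.8 kcal/mol, 45%.

A next step of this step's class has 8 points to allow for around the class's median: eight of ten or more of its steps keep within that.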